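`C/[CH:3]=[N:7]\[C:4](C)(O)[NH:6]C`

The question: N6-C3 has to be made and C4-N6 has to be broken in `C/[CH:3]=[N:7]\[C:4](C)(O)[NH:6]C>>C[CH:3](/[N:7]=[C:4](\C)O)[NH:6]C`; how is this step built, and what correction does its barrier carry? The class of this step gathers steps that start from one molecule, drawn from a public data set and recomputed at one level, in each of which, as here, a carbon-nitrogen bond forms, a carbon-nitrogen bond breaks, a carbon-nitrogen single bond becomes a double bond and a carbon-nitrogen double bond becomes a single bond. For the class it counts which bonds change and which of them share an atom, nothing else in the molecule; no member has more than 10 non-hydrogen atoms. The reactant is one open-chain imine. C3 bears a methyl group and one hydrogen and stands at a double bond to N7. N7 has a single bond to C4. C4 is a saturated carbon whose four neighbours are N7, N6, a methyl group and a hydroxyl group. N6 is a secondary amine nitrogen with one hydrogen and a methyl group, and C4 is its one link to the rest of the molecule. In this step N6-C3 forms and C4-N6 breaks. In the same step C3-N7 drops to a single bond and C4-N7 rises to a double bond. At the saddle point the reacting atoms C3, N7, C4 and N6 form a ring of four atoms. New in the product is the methylamino group on C3, now a saturated carbon with four single bonds; C4 now bears a methyl group and a hydroxyl group beside its double bond to N7. One level throughout, B3LYP-D3(BJ)/def2-SVP, gas phase, geometries and harmonic frequencies included; in this class one molecule passes through the saddle point; each barrier is taken from the minimum at the reactant end of the path. The zero-point energy is the vibrational energy left at absolute zero; the saddle point's share less the starting point's is added to the electronic barrier. This step's barrier goes from 50.8 kcal/mol in electronic energy to 49.9 kcal/mol with zero-point energy: by -0.9 kcal/mol. In the 99 steps counted for this class the median correction is -1.6 kcal/mol, four in five from -2.5 kcal/mol to -0.8 kcal/mol; this step's correction lies inside that range. For a further step of the class: its electronic barrier less 1.6 kcal/mol, margin 0.9 kcal/mol: enough in at least four of five counted steps. What the median correction gives here, 49.2 kcal/mol, misses the computed 49.9 kcal/mol by 0.7 kcal/mol: inside the margin.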